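How far along its path does the saddle point of `C/[N:9]=[N+:3](\C)[N-:6]C.C[CH:4]=[CH2:1]>>C[N:9]1[N:3](C)[N:6](C)[C@H:4](C)[CH2:1]1` lie, and does this step go with its class?

Let us take it slowly, and start with the bonds. Two new bonds have to be made, N9-C1 and N6-C4, each joining a nitrogen to a carbon. As drawn, from left to right, this step is a 1,3-dipolar cycloaddition of an azimine to an alkene.

Now the bonds already present. As drawn, no bond breaks outright. N9-N3 drops to a single bond. C1-C4 drops to a single bond. The bond N3-N6 is drawn single on both sides of the arrow, so the drawing alone shows no change there.

Next, look at what each molecule carries. The left-hand molecule, `C/[N:9]=[N+:3](\C)[N-:6]C`, is a chain of three nitrogens, N9, N3 and N6. N9 is joined to N3 by a double bond, N3 has a formal positive charge, and N6 has a formal negative charge. Each of the three nitrogens bears one methyl group, so both reacting ends of the chain, N9 and N6, are methylated, and so is the central N3.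

The other molecule, `C[CH:4]=[CH2:1]`, is propene. C1 is its methylene end, with two hydrogens and no further group. C4 bears one hydrogen and the methyl group. So the new bond N9-C1 joins a methyl-bearing nitrogen to the unsubstituted end of the alkene, and the new bond N6-C4 joins the other methyl-bearing nitrogen to the carbon that bears the methyl group.

The product is `C[N:9]1[N:3](C)[N:6](C)[C@H:4](C)[CH2:1]1`. Walk around its ring: N9 is bonded to N3, N3 to N6, N6 to C4, C4 to C1, and C1 to N9, which makes a ring of five atoms. Three of those ring bonds, N9-N3, N3-N6 and C1-C4, link atoms that were already neighbours in the starting molecules, and the other two are the new ones. The product carries no formal charges, every ring bond is single, the three ring nitrogens each keep their methyl group, and C4 is a stereocentre.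

At the saddle point the reacting atoms form a ring of five atoms, and the shape of this transition state is exo.

At B3LYP-D3(BJ)/def2-SVP in the gas phase: electronic energies, counted from the complex of the two partners; a bond's progress is the share made of its change in Wiberg bond order between the path's two ends. The barrier comes to 22.8 kcal/mol, the reaction energy to -20.4 kcal/mol. The saddle point in numbers: N9-C1 2.08 Å (bond order 0.43) and N6-C4 2.18 Å (bond order 0.39). 42%: so far, on the mean, the two forming bonds have come at the saddle point; over 45 steps of the class, computed alike, the median is 39%, and the middle eight tenths run from 35% to 41%: this step lies at the upper edge of that span, within a point of its end. These steps split at their median reaction energy, -26.9 kcal/mol: the more downhill half has its saddle points at a median of 38%, the other half at 40%: in this class the bonds have come less far at the saddle points of the more downhill steps; this step is of the less downhill half. Beside two other classes computed alike, from the most downhill on, each with its median reaction energy and the median of how far the bonds have come at its saddle points: a 1,3-dipolar cycloaddition of an azomethine imine to an alkene, 120 steps: -37.5 kcal/mol, 31%; this step's class, 45 steps: -26.9 kcal/mol, 39%; a [1,7]-sigmatropic hydrogen shift, 67 steps: -3.7 kcal/mol, 49%. On a next step of this step's class allow for 4 points to either side of the class's median: eight of ten or more of its steps lie within that; less far the more downhill that next step is.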